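`C[BH-:8](C)[N+:5](c1ccccc1F)=[CH2:6]>>C[B:8](C)[N:5](c1ccccc1F)[CH3:6]`

`C[BH-:8](C)[N+:5](c1cccc(Cl)c1)=[CH2:6]>>C[B:8](C)[N:5](c1cccc(Cl)c1)[CH3:6]`

The two reactions shown share their class: either one, taken from left to right as drawn, is a hydride shift from boron to carbon in the Lewis adduct of a borane and an imine.

One thing separates the two structures: the ring on N5 is a 2-fluorophenyl group in the 2-fluorophenyl member and a 3-chlorophenyl group in the 3-chlorophenyl member. In both members a single molecule stands on the left-hand side. Its boron atom B8 carries two methyl groups and the hydrogen H8 and is bonded to N5, and N5 is joined by a double bond to the methylene carbon C6. B8 bears a formal negative charge and N5 a formal positive charge. A single neutral molecule stands on the right-hand side, with C6 now a methyl group on N5. Both reactions share the same bond changes: H8-C6 forms, B8-H8 is lost, and C6-N5 drops to a single bond. The ring sits directly on N5, an atom whose bonds change, on both sides of each reaction. The halogen is further off. In the 2-fluorophenyl member, fluorine stands on the ring carbon next to the one bonded to N5. In the 3-chlorophenyl member, one ring carbon lies between the chlorine-bearing carbon and the one bonded to N5.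

Two reaction energies within 1.0 kcal/mol of each other are too close to call; otherwise the more negative one is named as the lower; the reaction energies compared are electronic ones, for the gas phase; right-hand side less left-hand side, taken between the reactant and the product, each at its lowest located minimum: that is either member's reaction energy; the same structures, those optimised at B3LYP-D3(BJ)/def2-SVP, are used at both levels.

At B3LYP/def2-SVP, -39.9 kcal/mol is computed as the reaction energy of the 2-fluorophenyl member, -38.7 kcal/mol as that of the 3-chlorophenyl member, so that the 2-fluorophenyl member lies 1.2 kcal/mol lower.

For the reaction energy at B3LYP-D3(BJ)/def2-SVP the calculation returns -39.1 kcal/mol for the 2-fluorophenyl member and -37.9 kcal/mol for the 3-chlorophenyl member; the difference comes to 1.2 kcal/mol, and the lower value belongs to the 2-fluorophenyl member.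

The difference, the 3-chlorophenyl member's reaction energy less the 2-fluorophenyl member's, is itself a reaction energy: that of a formal exchange, the 3-chlorophenyl member's reaction run forwards and the 2-fluorophenyl member's run backwards.

The step from B3LYP/def2-SVP to B3LYP-D3(BJ)/def2-SVP changes the reaction energy of the 2-fluorophenyl member by +0.8 kcal/mol and that of the 3-chlorophenyl member by +0.8 kcal/mol: the difference stays at +1.2 kcal/mol, the same to the tenth.

For 130 counted pairs from 95 reactions of the class, the median sizes are 0.3 kcal/mol for the shift of a reaction energy and 0.2 kcal/mol for the change of a difference; in eight pairs out of ten the change stays at 0.5 kcal/mol or less; a lower member is named at B3LYP/def2-SVP in 83 pairs; at B3LYP-D3(BJ)/def2-SVP that member stays lower in 78, gives way in none, and the call is too close in 5; this pair was itself counted for the class.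

On a further pair from this class, the difference at B3LYP/def2-SVP is kept as the estimate at B3LYP-D3(BJ)/def2-SVP, with 0.5 kcal/mol either way covering eight cases out of ten; in 78 of the 83 ranked pairs the lower member stays the same; single reaction energies are shifted more, but less than twice as much: 0.3 kcal/mol against 0.2 kcal/mol in the median; what is measured is the change of level, not the error of either level.

In this pair the difference is the same to the tenth at both settings, within the rule's 0.5 kcal/mol; and the 2-fluorophenyl member keeps the lower reaction energy from B3LYP/def2-SVP to B3LYP-D3(BJ)/def2-SVP.

How often such an estimate holds was counted on some computed cases of the class; for further cases it may hold less often.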